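`CC(C)[C@H:5]1[CH:9]=[N:8][CH2:6]1`

One bond has to be broken, C5-C6, and none has to be made between atoms that were unbonded: C5-C9 rises to a double bond, N8-C6 rises to a double bond, and C9-N8 drops to a single bond. The reactant, `CC(C)[C@H:5]1[CH:9]=[N:8][CH2:6]1`, is a four-membered ring of three carbons and one nitrogen, and it carries an isopropyl group as its sole substituent. Going round the ring, C5 is bonded to C9, C9 is double-bonded to N8, N8 is bonded to C6, and C6 is bonded to C5. C5 is the substituted atom: it holds the isopropyl group and one hydrogen, and it is the stereocentre of the reactant as drawn. C6 is a methylene carbon with two hydrogens, C9 holds one hydrogen, and N8 holds none. The isopropyl group therefore sits directly on a reacting atom, at one end of the bond that breaks, while its own three carbons appear in none of the bonds that change. The product, `CC(C)/[CH:5]=[CH:9]/[N:8]=[CH2:6]`, is an open chain that runs C5, C9, N8, C6, with a double bond at each end of the chain and a single bond at its centre. The isopropyl group stays on C5, at one end of this chain, and C6 is the methylene end at the other. The double bond at C5 is drawn in the (E) form, with the isopropyl group and N8 on opposite sides of it, and the stereocentre of the reactant is absent from the product. No hydrogen moves: each of the four atoms carries in the product the hydrogens it carried in the reactant, and the two structures are isomers. 34 reactions that we have computed ourselves make up a card of this reaction's class: each, as drawn, a four-electron ring opening of a 1-azetine, each with a path that joins its two ends; all of them are computed here along the path that forms the new stereogenic double bond in the (E) form, and start from a 2-phenyl-1-azetine with a group at position 4 or a 1-azetine with a group at position 3. At ωB97M-V/def2-TZVP//B3LYP-D3(BJ)/def2-SVP in the gas phase, all energies are electronic; a barrier counts from the minimum at the reactant end of the path. On the card the middle eight tenths of the barriers run from 27.8 kcal/mol to 36.4 kcal/mol, around a median of 33.6 kcal/mol. The card's test on itself: each member is left out in turn and given the median of the others; the mean absolute error is 2.9 kcal/mol, and 41% of the estimates lie within two kcal/mol. This reaction's own estimate, made without it, is 33.4 kcal/mol. The calculation gives a barrier of 36.1 kcal/mol. This barrier lies inside the span in which eight of ten of the card's barriers lie. The estimate missed by 2.7 kcal/mol, too low; that is about as large as the card's mean error of 2.9 kcal/mol. At the saddle point, for C5-C6 eight of ten of the card's reactions have 2.08 Å to 2.12 Å, the card estimates 2.10 Å, and the calculation gives 2.12 Å. Judged by how far the bond changes have come, the transition state is central.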